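`FC(F)(F)c1cccc([C:8]([CH:5]=[C:9]=[O:1])=[O:6])c1.[CH2:4]=[O:10]`

What changes in the ring closure of a ketene with formaldehyde when the group on C8 goes from 3-(trifluoromethyl)phenyl to bromo?

Good question, and the place to begin is the drawing. One reactant is `[O:1]=[C:9]=[CH:5][C:8](=[O:6])c1cccc(C(F)(F)F)c1` in the first member and `[O:1]=[C:9]=[CH:5][C:8](=[O:6])Br` in the other, and the second reactant is `[CH2:4]=[O:10]` in both. In each ketene the chain runs O6, C8, C5, C9, O1: C8 bears O6 and the varied group, C5 bears a hydrogen, and C9 is the ketene carbon. Formaldehyde brings C4 and O10. Two bonds form, O6-C4 and C9-O10, and the product, `[O:1]=[C:9]1[CH:5]=[C:8](c2cccc(C(F)(F)F)c2)[O:6][CH2:4][O:10]1` or `[O:1]=[C:9]1[CH:5]=[C:8](Br)[O:6][CH2:4][O:10]1`, has a six-membered ring. So the varied group sits on C8, an atom that receives neither new bond; C8 stands right next to O6 and two bonds from C9.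

The forecaster reasoned that a bromine on C8 would pull electron density from the whole acyl unit, and it thought this would sharpen the electrophilic character of C9. The forecaster expected the aryl ring to conjugate with the acyl carbonyl, and it reasoned that this would make C9 a softer electrophile. The forecaster concluded that activation of C9 should decide the matter, and it guessed that the bromo member would have the lower barrier by a definite gap.

What follows is electronic energy at ωB97M-V/def2-TZVP on geometries from B3LYP-D3(BJ)/def2-SVP in the gas phase wherever nothing else is named, with each barrier counted from the separated molecules. The blind forecast that the bromo member would have the lower barrier does not hold: the barrier in electronic energy above the separated molecules at ωB97M-V/def2-TZVP//B3LYP-D3(BJ)/def2-SVP in the gas phase for the bromo member, 5.3 kcal/mol, is higher than that for the 3-(trifluoromethyl)phenyl member, 1.5 kcal/mol. On the size of the difference, the blind forecast of 2.0 kcal/mol for the gap by which the bromo member would lie below the other, both barriers taken in electronic energy above the separated molecules at ωB97M-V/def2-TZVP//B3LYP-D3(BJ)/def2-SVP in the gas phase, came out 5.8 kcal/mol too large. Side by side, the barrier in electronic energy above the separated molecules at ωB97M-V/def2-TZVP//B3LYP-D3(BJ)/def2-SVP in the gas phase of the 3-(trifluoromethyl)phenyl member lies 3.8 kcal/mol below that of the bromo member.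

Now look at each member's transition state. By bond order is meant the Wiberg bond order in the IAO basis, at B3LYP-D3(BJ)/def2-SVP. Across the pair, the transition state is early in both members. Begin at O6, the atom bonded to C8, and its bond to C4. For that bond, O6-C4 at the transition state of the 3-(trifluoromethyl)phenyl member, 2.20 Å, is longer than that bond at the transition state of the bromo member, 2.15 Å. Its progress in bond order comes next: the share of its change in bond order that O6-C4 has made at the transition state of the bromo member, 20%, and that at the transition state of the 3-(trifluoromethyl)phenyl member, 15%, are about the same. Then walk from C8 through C5 to C9, where C9-O10 closes. At that bond, C9-O10 at the transition state of the bromo member, 1.93 Å, is shorter than that bond at the transition state of the 3-(trifluoromethyl)phenyl member, 2.16 Å, and the share of its change in bond order that C9-O10 has made at the transition state of the 3-(trifluoromethyl)phenyl member, 17%, is smaller than that at the transition state of the bromo member, 31%. Inside each structure the two new bonds can also be set against each other: O6-C4 at the transition state of the bromo member, 2.15 Å, is longer than C9-O10, 1.93 Å, and O6-C4 at the transition state of the 3-(trifluoromethyl)phenyl member, 2.20 Å, is longer than C9-O10, 2.16 Å.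

With the ring closed, the two sides of the reaction can be compared: the reaction energy in electronic energy between the separate, relaxed molecules of the two sides at ωB97M-V/def2-TZVP//B3LYP-D3(BJ)/def2-SVP in the gas phase for the 3-(trifluoromethyl)phenyl member, -36.2 kcal/mol, is lower than that for the bromo member, -24.6 kcal/mol. One further pair of barriers remains: the barrier in electronic energy above the separated molecules at B3LYP-D3(BJ)/def2-SVP in the gas phase for the 3-(trifluoromethyl)phenyl member, -3.5 kcal/mol, is lower than that for the bromo member, 0.5 kcal/mol.

And the C9-O10 distance at the transition state, how does it go with the barrier in this pair?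

In this pair the lower barrier in electronic energy above the separated molecules at ωB97M-V/def2-TZVP//B3LYP-D3(BJ)/def2-SVP in the gas phase goes with the longer C9-O10 distance at the transition state.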